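`CS[C:6](=[S:2])[O:4][C@H:8](C(F)(F)F)[CH2:3]C#N`

C8 carries a trifluoromethyl group and is joined through O4 to C6. C6 also bears a methylthio group and the thione sulfur S2. C3, the neighbour of C8, carries a cyano group and the hydrogen H3. The step as drawn is `CS[C:6](=[S:2])[O:4][C@H:8](C(F)(F)F)[CH2:3]C#N>>CS[C:6]([SH:2])=[O:4].N#C/[CH:3]=[CH:8]/C(F)(F)F`. The step drawn here, read from left to right, is a Chugaev elimination. Reading the two sides against each other, H3-S2 forms, while H3-C3 and C8-O4 break. C6-S2 drops to a single bond, O4-C6 rises to a double bond and C3-C8 rises to a double bond. At the transition state the reacting atoms form a ring of six atoms.

The forecaster reasoned that the cyano group on C3 would make H3 acidic, so that the transfer of H3 to S2 should run ahead. The forecaster thought that the trifluoromethyl group would disfavour positive charge on C8, so that cleavage of C8-O4 should lag. With one bond ahead and the other behind, the transition state should be central overall. The path was expected to run in one stage through a single transition state. The forecaster judged that the cyano group should lower the barrier of the unsubstituted elimination, while the trifluoromethyl group should partly offset this.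

The calculation now takes over: here the level is B3LYP-D3(BJ)/def2-SVP in the gas phase, energies are told in electronic energy and a barrier is measured from the minimum at the reactant end of the path, save where something else is named. For the changes in the bonds, the bond orders are of Wiberg's kind, in the IAO basis and the charges are IAO charges. The bonds to watch are H3-S2, H3-C3 and C8-O4. 1% of the way along the stretch of the path in which the bonds change, the electronic energy at B3LYP-D3(BJ)/def2-SVP in the gas phase lies 10.7 kcal/mol above the minimum at the reactant end of the path; H3-S2 measures 2.16 Å (bond order 0.07), H3-C3 measures 1.10 Å (0.84), C8-O4 measures 1.47 Å (0.90).

Where does the transition state lie? The transition state comes at 50% of the stretch of the path in which the bonds change. How high does the energy stand there? The better basis gives a barrier of 39.0 kcal/mol in electronic energy above the minimum at the reactant end of the path at ωB97M-V/def2-TZVP//B3LYP-D3(BJ)/def2-SVP in the gas phase. The path's own profile has a barrier of 33.8 kcal/mol in electronic energy above the minimum at the reactant end of the path at B3LYP-D3(BJ)/def2-SVP in the gas phase. The blind forecast of 33.0 kcal/mol for the barrier in electronic energy above the minimum at the reactant end of the path at B3LYP-D3(BJ)/def2-SVP in the gas phase came out 0.8 kcal/mol too low, which counts as a hit. As for the position of the saddle point, the blind forecast that the transition state would be central holds: at the transition state the three forming and breaking bonds stand, on average, at 52% of their change in bond order; under 40% counts as early and over 60% as late, so it is central; the per cent of the stretch measures something else, the place on the way.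

Do the three bonds change together or one after the other? H3-S2 reaches half of its change at 50% of the stretch of the path in which the bonds change, H3-C3 reaches half of its change at 49% of that stretch, and C8-O4 reaches half of its change at 49% of that stretch. The blind forecast that H3-S2 would change before C8-O4 along the path stays open: the calculation does not settle it. For the path as a whole: the forecast that the path would run in one stage holds: along the path the bonds change in one stage.

The same three bonds are worth a second look towards the close of the stretch. 95% of the way along the stretch of the path in which the bonds change, the electronic energy at B3LYP-D3(BJ)/def2-SVP in the gas phase lies 15.8 kcal/mol above the minimum at the reactant end of the path; H3-S2 measures 1.35 Å (bond order 0.93), H3-C3 measures 2.03 Å (0.04), C8-O4 measures 2.19 Å (0.09). At 95% of that stretch the path is not yet at its end: the energy there lies 17.6 kcal/mol above the minimum at the product end of the path. Overall, the calculation arrives at a reaction energy that comes to -1.8 kcal/mol in electronic energy between the minima at the two ends of the path at B3LYP-D3(BJ)/def2-SVP in the gas phase.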